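Read the groups at the start: in `CC(C)[N+:5](=[CH2:10])[CH-:2][C:4](C)=[C:7](C)[CH3:8]>>CC(C)[N:5]([CH3:10])/[CH:2]=[C:4](/C)[C:7](C)=[CH2:8]`, N5 carries an isopropyl group beside the methylene end C10, and C7 carries a methyl group of its own beside the methyl carbon C8.

As drawn, from left to right, this step is a [1,6] shift of hydrogen from a methyl group, cis to the dipole on the far carbon of the vinyl group, to the methylene end of a vinyl azomethine ylide, giving an N-methyl-1-aminodiene.

What do you have on the left? You have one neutral molecule whose drawing carries two formal charges, a plus on N5 and a minus on C2, with a further methyl group on C4. N5-C10 and C7-C4 are drawn as double bonds. And on the right? You have one neutral molecule again, an isomer of the first, with no formal charge on N5 or C2: an amine nitrogen on the end of a diene spread over C2, C4, C7 and C8.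

Which bond is new on the product side? H8-C10 forms, and C10 is a methyl group on N5 in the product. Which bond is gone? H8-C8 breaks, and C8 is a methylene end in the product. How many atoms lie along the chain between those two carbons, counting both? Take C8, C7, C4, C2, N5 and C10: that makes six.

What do the drawn double bonds do? N5-C10 drops to a single bond, and C7-C4 drops to a single bond. C4-C2 rises to a double bond, and C8-C7 rises to a double bond.

The geometries, the harmonic frequencies and the energies all come from one level, B3LYP-D3(BJ)/def2-SVP in the gas phase; throughout this class one molecule becomes another; a reaction energy here is the product side's energy less the reactant side's, taken between the reactant and the product, each at its lowest located minimum; free energies are for ideal gases at 298.15 K, each species at 1 atm; the entropy term of a correction is minus that temperature times the change of entropy, so a loss of entropy gives it a plus sign. The correction of this step is +1.0 kcal/mol: its reaction energy is -21.6 kcal/mol in electronic energy and -20.6 kcal/mol in free energy. The number of molecules stays the same, so translation and nearly all rotation carry over: the entropy term alone comes to +0.1 kcal/mol; zero-point energy and thermal enthalpy make up the other +0.9 kcal/mol of the correction. For the 17,607 computed steps of whatever class in which one molecule becomes another, the largest with 26 non-hydrogen atoms, the corrections have +0.1 kcal/mol as their median, and four in five of them lie from -1.6 kcal/mol to +3.1 kcal/mol; where no class is known, the rule by the count of molecules adds nothing to the electronic reaction energy; keep a margin of 3.0 kcal/mol. Counting this class alone, 127 steps give a median correction of +1.4 kcal/mol, four in five between +0.3 kcal/mol and +2.5 kcal/mol; the step told here stands inside that range. The reaction energy in free energy of a further step of this class is estimated as its electronic reaction energy plus 1.4 kcal/mol, the margin being 1.1 kcal/mol, and at least four in five of the counted corrections lie that near the median; the two margins come from how far the corrections scatter; the error of the level itself is in neither; the class's margin, 1.1 kcal/mol, is more than half of its median correction's 1.4 kcal/mol: the class's rule tells the sign of the correction rather than its size. Here the rule by the count of molecules leaves -21.6 kcal/mol as it stands, and the calculation gives -20.6 kcal/mol: a gap of 1.0 kcal/mol, inside that rule's margin of 3.0 kcal/mol. The class's rule, worked likewise: -21.6 kcal/mol plus 1.4 kcal/mol gives -20.2 kcal/mol, and that lies 0.4 kcal/mol from the computed -20.6 kcal/mol, inside the class's margin of 1.1 kcal/mol; on this step the class's rule is the closer of the two.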